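`CC(C)(C)/[CH:9]=[N+:5](/C)[O-:2].C1[CH:6]=[CH:8]1>>CC(C)(C)[C@@H:9]1[N:5](C)[O:2][C@H:8]2C[C@@H:6]12`

`C/[CH:9]=[N+:5](/C)[O-:2].C1[CH:6]=[CH:8]1>>C[C@@H:9]1[N:5](C)[O:2][C@H:8]2C[C@@H:6]12`

Taken from left to right as drawn, each of the two reactions is a 1,3-dipolar cycloaddition of a nitrone to an alkene.

The single change between the two structures is the group on C9: the tert-butyl member carries a tert-butyl group there, the methyl member a methyl group. The left-hand side of each reaction holds two molecules. One is a nitrone, in which C9 is double-bonded to N5; N5 bears a formal positive charge and is bonded to O2, which bears a formal negative charge. The other is a three-membered carbon ring containing the double bond C6-C8 and one methylene carbon. The right-hand side of each reaction is one molecule, in which a five-membered ring of C9, N5, O2, C8 and C6 shares the C6-C8 bond with the three-membered ring. This molecule has two bonds absent from the left-hand side, C9-C6 and O2-C8. C9-N5 drops to a single bond, C6-C8 drops to a single bond, and the formal charges on N5 and O2 are gone. The changed group stands directly on C9 on both sides: on the left-hand side C9 is the carbon of the double bond to N5, and on the right-hand side it is a ring carbon bonded to N5 and C6.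

Neither the level nor the medium changes: each number is a reaction energy at B3LYP-D3(BJ)/def2-SVP in the gas phase; reaction energies are ranked with their signs, the more negative being the lower, and not ranked at 1.0 kcal/mol or less apart; for both members the reaction energy is taken between the separate, relaxed molecules of the two sides, right-hand side less left-hand side; the four numbers rest on the structures optimised at B3LYP-D3(BJ)/def2-SVP, on which the harmonic frequencies are computed at the same level; each free energy is that of ideal gases at 1 atm and 298.15 K; a product that is one molecule has less free motion than the two reactants had, and only the free energy counts that loss of entropy. In electronic energy the reaction energy of the tert-butyl member is -52.7 kcal/mol and that of the methyl member -52.1 kcal/mol; with a difference of 0.6 kcal/mol no lower member is named. The tert-butyl member's reaction energy in free energy amounts to -35.2 kcal/mol, the methyl member's to -34.0 kcal/mol; the two differ by 1.2 kcal/mol, with the tert-butyl member the lower. Run the methyl member's reaction forwards and the tert-butyl member's backwards, on paper: the energy of that exchange is the methyl member's reaction energy less the tert-butyl member's. Between electronic energy and free energy the shifts in reaction energy are +17.5 kcal/mol for the tert-butyl member, +18.1 kcal/mol for the methyl member: the difference goes from +0.6 kcal/mol to +1.2 kcal/mol, a change of 0.6 kcal/mol. From 353 reactions of this class 286 pairs were formed and counted: this change of the kind of energy shifts a reaction energy by 17.5 kcal/mol and the difference within a pair by 0.5 kcal/mol, median sizes; in eight pairs out of ten the difference changes by at most 1.0 kcal/mol; a lower member can be named in electronic energy in 195 pairs: in free energy the same member is lower in 174, the other in none, and the call is too close in 21; this pair is one of the pairs counted for the class. Given a further pair from this class, estimate the difference in free energy by the one in electronic energy; eight times out of ten the two lie within 1.0 kcal/mol; in 174 of the 195 ranked pairs the lower member stays the same; single reaction energies are shifted at least twice as much, 17.5 kcal/mol against 0.5 kcal/mol in the median; agreement between the two settings is counted; the accuracy of the harmonic treatment is a separate matter. For this pair the rule is off by 0.6 kcal/mol, a miss within the 1.0 kcal/mol that covers eight pairs in ten; no ranking can be given in electronic energy; in free energy the tert-butyl member is the lower.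

How often such an estimate holds was counted on some computed cases of the class; for further cases it may hold less often.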